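Bonds to make and break in `C/[N+:7]([CH2-:8])=[CH:1]/C.CC[C:2]#[C:6]C>>CC[C:2]1=[C:6](C)[C@@H:1](C)[N:7](C)[CH2:8]1`: C1-C6 forms between the ylide end that carries a methyl group and the alkyne carbon that carries a methyl group, C8-C2 forms between the methylene end of the ylide and the alkyne carbon that carries the ethyl group, C1-N7 drops to a single bond, and C6-C2 drops from a triple to a double bond. One partner is an ylide, a chain of three atoms C8, N7 and C1: C8 is a methylene carbon with a formal minus charge, N7 has a formal plus charge and a methyl group, and C1, double-bonded to N7, bears one hydrogen and a methyl group. The other partner is an internal alkyne with no hydrogen on either triple-bond carbon: C2 bears an ethyl group, C6 a methyl group. New in the product is a ring of five atoms, C1, C6, C2, C8 and N7, with C1 now a stereocentre and the formal charges on N7 and C8 gone.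

A card (the numbers of one class's reactions, counted together) of this reaction's class rests on 33 reactions that we have computed ourselves; each is, as drawn, a 1,3-dipolar cycloaddition of an azomethine ylide to an alkyne; these reactions all pair an azomethine ylide with ethyne or a disubstituted alkyne; where a reaction has more than one path, the card counts the one that takes the dipole in the form with the group on its substituted carbon end trans to its N-methyl group. Energies are electronic energies at ωB97M-V/def2-TZVP//B3LYP-D3(BJ)/def2-SVP in the gas phase; a barrier counts from the separated molecules. From -4.0 kcal/mol to 3.3 kcal/mol run the middle eight tenths of the card's barriers; the median of all is 1.2 kcal/mol; a minus sign means a saddle point that lies below the separated molecules. The card checks itself: one member is left out and estimated by the median of the rest, and so each in turn; the mean miss is 2.0 kcal/mol, and for 58% of the members the estimate comes within two kcal/mol. The other members' median gives this reaction 1.1 kcal/mol. This reaction's calculated barrier is 4.9 kcal/mol. This barrier lies over the upper end of the span in which eight of ten of the card's barriers lie. Estimate and calculation lie 3.8 kcal/mol apart, the estimate too low; on the mean the card errs by 2.0 kcal/mol, so this miss is the larger. The card tells the two forming bonds by their length: in each of its reactions the shorter one and the longer one; at the saddle point, for the shorter forming bond (C8-C2 here) the card's middle eight tenths run from 2.28 Å to 2.46 Å, the card's estimate is 2.37 Å, the calculated length 2.45 Å; for the longer forming bond (C1-C6 here) the card's middle eight tenths run from 2.49 Å to 2.73 Å, the card's estimate is 2.56 Å, the calculated length 2.47 Å.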